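Start with the drawing: `C[Si](C)(C)[CH:4]=[N+:1]=[N-:2].C/[CH:6]=[CH:8]\C=O>>C[Si](C)(C)[C@@H:4]1[N:1]=[N:2][C@@H:6](C)[C@H:8]1C=O`. On the left, C4 carries the trimethylsilyl group and one hydrogen, and it is bonded to N1, which is bonded in turn to the end nitrogen N2. On the other molecule, C8 carries the aldehyde group and C6 carries the methyl group, and the two carbons share a double bond.

The step drawn here, read from left to right, is a 1,3-dipolar cycloaddition of a diazo compound to an alkene.

Partner A is `C[Si](C)(C)[CH:4]=[N+:1]=[N-:2]`, which bears N1, N2 and C4, and partner B is `C/[CH:6]=[CH:8]\C=O`, which bears C6 and C8.

Two bonds form: C4-C8 and N2-C6. C4-N1 drops to a single bond, and C8-C6 drops to a single bond as well. N1-N2 is drawn double on both sides. The new ring has five atoms: C4, N1, N2, C6 and C8.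

That much any chemist can read off the page. The forecaster reasoned that C4 would be the nucleophilic end of the dipole and N2 the electrophilic end. It reasoned that this electron-rich carbon would engage the electron-poor alkene first. So C4-C8 should be further along than N2-C6 at the transition state. C4-C8 should also be the shorter of the two bonds, with N2-C6 lagging. The forecaster assumed that the silyl group on C4 would leave this ordering in place. For the barrier the forecaster reasoned that the aldehyde would activate the alkene, while the silyl group and the cis methyl would add some cost.

Next comes the saddle point itself, where the reacting atoms form a ring of five atoms. The optimised structure has lengths of 2.27 Å for C4-C8 and 2.07 Å for N2-C6 at the transition state. The forecast of 2.20 Å for C4-C8 proved 0.07 Å too short, which counts as a hit. The forecast of 2.70 Å for N2-C6 proved 0.63 Å too long. The finished ring has C4-C8 measuring 1.55 Å at the product end of the path and N2-C6 measuring 1.49 Å.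

Distances alone give a chemist only part of the view, so bond orders come in here. The bond orders are of Wiberg's kind, in the IAO basis and the charges are IAO charges, at B3LYP-D3(BJ)/def2-SVP. C4-C8 has covered 35% of the way to its product bond order at the transition state, and N2-C6 has covered 42% of the way to its product bond order. The blind forecast that C4-C8 would be further along than N2-C6 at the transition state has the numbers leaning against it: the lengths and the bond orders put N2-C6 ahead, though not by enough on every measure for a firm call. Among the old multiple bonds, the saddle point shows a bond order of 1.34 for C4-N1 at the transition state, a bond order of 1.41 for C8-C6 and a bond order of 2.18 for N1-N2. On average the two forming bonds stand at 39% of their change in bond order, and the transition state is early. The path runs in one stage.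

Which partner gives up electrons on the way there? Partner A has given up 0.13 e of charge at the transition state, and partner B has taken up 0.13 e of charge at the transition state.

Now to the question a synthetic chemist asks of any step: how high is the climb? Unless something else is named, an energy here is an electronic energy at ωB97M-V/def2-TZVP on geometries from B3LYP-D3(BJ)/def2-SVP in the gas phase and a barrier is counted from the separated molecules. The climb comes out as a 13.9 kcal/mol barrier at ωB97M-V/def2-TZVP//B3LYP-D3(BJ)/def2-SVP in the gas phase, in electronic energy, above the separated molecules. The blind forecast of 14.0 kcal/mol for the barrier in electronic energy above the separated molecules at ωB97M-V/def2-TZVP//B3LYP-D3(BJ)/def2-SVP in the gas phase proved 0.1 kcal/mol too high, which counts as a hit.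

What does it cost to bend each partner into shape? The electronic distortion energy of partner A at B3LYP-D3(BJ)/def2-SVP in the gas phase, 24.0 kcal/mol, is larger than that of partner B, 10.0 kcal/mol. The 24.0 kcal/mol of electronic energy to distort partner A, the 10.0 kcal/mol of electronic energy to distort partner B and the electronic interaction energy of -24.1 kcal/mol between them add up to the barrier of 9.9 kcal/mol in electronic energy above the separated molecules at B3LYP-D3(BJ)/def2-SVP in the gas phase.

And where does the step end? The two sides are separated by a -31.6 kcal/mol reaction energy at ωB97M-V/def2-TZVP//B3LYP-D3(BJ)/def2-SVP in the gas phase, in electronic energy, between the separate, relaxed molecules of the two sides.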